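Take nothing here on trust, and start with what the drawing alone can show. The reactant is `Fc1c[c:3]2c(cc1-c1ccoc1)[c:7]([C:4](=[O:8])[O-:9])[n:5][o:10]2`. C7 carries the carboxylate group: C4 is bonded to C7 and bears O8 and O9, and the formal negative charge stands on O9. On the other side of C7 stands N5, which is bonded to O10, and O10 is bonded to C3 of the benzene ring. That benzene ring also carries a fluorine atom and a furan ring, and neither of these is joined to a labelled atom.

The reaction as drawn is `Fc1c[c:3]2c(cc1-c1ccoc1)[c:7]([C:4](=[O:8])[O-:9])[n:5][o:10]2>>[O:8]=[C:4]=[O:9].Fc1c[c:3]([O-:10])c([C:7]#[N:5])cc1-c1ccoc1`.

The step drawn here, read from left to right, is a Kemp decarboxylation, in which a 1,2-benzisoxazole-3-carboxylate loses carbon dioxide as the N-O bond breaks, drawn as one step.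

Two bonds break as drawn, C4-C7 and N5-O10. On the right of the arrow, C4 stands between O8 and O9 in a separate molecule of carbon dioxide, `[O:8]=[C:4]=[O:9]`. C7 and N5 make up the cyano group of `[N:5]#[C:7]c1cc(-c2ccoc2)c(F)c[c:3]1[O-:10]`, and C7 remains attached to the benzene ring. O10 stays on C3, and in the drawing the formal negative charge has moved from O9 to O10. The left side holds one anion; the right side holds a neutral molecule and an anion. An arrow gives neither a height nor a timing, and for those the calculation has to be asked.

What follows is electronic energy at B3LYP-D3(BJ)/ma-def2-SVP (with p functions on hydrogen) in a conductor-like polarizable continuum model of acetonitrile, with each barrier counted from the minimum at the reactant end of the path, wherever nothing else is named; the geometries were optimised in that medium too. By bond order is meant the Wiberg bond order in the IAO basis, by charge the IAO charge.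

What do C4-C7 and N5-O10 measure near the reactant end of the stretch? Once 5% of the stretch of the path in which the bonds change lies behind, the electronic energy at B3LYP-D3(BJ)/ma-def2-SVP (with p functions on hydrogen) in a conductor-like polarizable continuum model of acetonitrile has come to 4.6 kcal/mol above the minimum at the reactant end of the path; C4-C7 measures 1.56 Å (bond order 0.86), N5-O10 measures 1.51 Å (0.94).

Two bonds and one arrow: does N5-O10 go with C4-C7, or does one of them run ahead? Along the path C4-C7 lags behind N5-O10. By which point has each bond made half of its change? N5-O10 has made half of its change by 42% of the stretch of the path in which the bonds change, and C4-C7 has made half of its change by 58% of that stretch. Along the path the bonds change in one stage.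

And the transition state, where does it lie? The transition state comes at 54% of the stretch of the path in which the bonds change. C4-C7 and N5-O10 are the bonds to check there: once 54% of the stretch of the path in which the bonds change lies behind, the electronic energy at B3LYP-D3(BJ)/ma-def2-SVP (with p functions on hydrogen) in a conductor-like polarizable continuum model of acetonitrile has come to 18.9 kcal/mol above the minimum at the reactant end of the path; C4-C7 measures 1.79 Å (bond order 0.52), N5-O10 measures 2.10 Å (0.37).

How high is the barrier, then, and does a second level give the same figure? The calculation gives a barrier of 18.9 kcal/mol in electronic energy above the minimum at the reactant end of the path at B3LYP-D3(BJ)/ma-def2-SVP (with p functions on hydrogen) in a conductor-like polarizable continuum model of acetonitrile, and beside it stands a barrier of 26.6 kcal/mol in electronic energy above the minimum at the reactant end of the path at ωB97M-V/def2-TZVP//B3LYP-D3(BJ)/ma-def2-SVP (with p functions on hydrogen) in a conductor-like polarizable continuum model of acetonitrile.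

Does this transition state count as early or late? Early or late is judged here by the bond orders: on average the two breaking bonds have come 55% of their way at the transition state (early under 40%, late over 60%), which makes it central; the place on the way, in per cent of the stretch, is a second measure.

The point at 54% of the stretch of the path in which the bonds change is not the path's end: its energy stands 45.1 kcal/mol above the minimum at the product end of the path. The step as a whole carries a -26.2 kcal/mol reaction energy in electronic energy between the minima at the two ends of the path at B3LYP-D3(BJ)/ma-def2-SVP (with p functions on hydrogen) in a conductor-like polarizable continuum model of acetonitrile.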